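`C/[N:4]=[C:3](\C)[O:9][c:5]1ccccc1Cl>>C[N:4]([C:3](C)=[O:9])[c:5]1ccccc1Cl`

`CCC(=O)c1cccc[c:5]1[O:9]/[C:3](C)=[N:4]/C>>CCC(=O)c1cccc[c:5]1[N:4](C)[C:3](C)=[O:9]`

Each of the two reactions drawn here, read from left to right, is a Chapman rearrangement.

What stays the same in the chloro member and the propanoyl member is the reacting core. Each reactant is an aryl imidate: a benzene ring carries oxygen O9 on ring carbon C5, O9 is joined to C3, and C3 bears a methyl group and a double bond to N4, which has a methyl group of its own. The labels C5, O9, C3 and N4 mark the corresponding atoms in both reactions, and the bond changes are shared. C5-N4 forms and C5-O9 breaks, so the aryl ring passes from oxygen to nitrogen. In the same step, O9-C3 rises to a double bond and C3-N4 drops to a single bond. The methyl groups on C3 and N4 keep their places.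

The one group that differs stands on the ring carbon next to C5. In the chloro member, that ring carbon bears a chlorine atom; in the propanoyl member, it bears a propanoyl group, whose carbonyl carbon is joined to the ring and to an ethyl chain. This ring carbon neither gains nor loses a bond in either reaction, and the carbonyl of the propanoyl group is unchanged in the drawing. Each product is a tertiary amide: N4 carries its methyl group, the aryl ring through C5, and the acetyl carbon C3, which holds O9 as its carbonyl oxygen. The chloro member gives the amide with chlorine beside C5, and the propanoyl member gives the amide with the propanoyl group beside C5.

The numbers compared are electronic energies in the gas phase; no structure is optimised anew for either level: the geometries are those of B3LYP-D3(BJ)/def2-SVP; a barrier means, for both members, the height above the reactant at its lowest located minimum; which barrier is the lower is said only for gaps over 1.0 kcal/mol.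

The barriers at B3LYP-D3(BJ)/def2-SVP are 38.9 kcal/mol for the chloro member and 33.7 kcal/mol for the propanoyl member; between the two lies a gap of 5.2 kcal/mol, the propanoyl member being the lower.

The chloro member comes to a barrier of 39.6 kcal/mol at ωB97M-V/def2-TZVP, the propanoyl member to one of 34.4 kcal/mol: the two lie 5.2 kcal/mol apart, and the propanoyl member has the lower barrier.

Set against B3LYP-D3(BJ)/def2-SVP, ωB97M-V/def2-TZVP moves the chloro member's barrier by +0.7 kcal/mol and the propanoyl member's by +0.7 kcal/mol; the gap, the propanoyl member's barrier less the chloro member's, stays at -5.2 kcal/mol: no move, to the tenth.

With 178 pairs of 132 reactions of this class counted, barriers move by 0.5 kcal/mol in the median, gaps by 0.5 kcal/mol, each taken without its sign; in eight of ten pairs the gap moves by 1.0 kcal/mol at most; the order that is called at B3LYP-D3(BJ)/def2-SVP, in 99 pairs, stands at ωB97M-V/def2-TZVP in 79, is turned round in none and is too close to call in 20; the count holds this pair too.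

If a further pair of this class is in question, what the gap is at B3LYP-D3(BJ)/def2-SVP serves as the estimate at ωB97M-V/def2-TZVP, and 1.0 kcal/mol is what eight of ten keep within; the barriers themselves move no further in this class: 0.5 kcal/mol in the median against 0.5 kcal/mol; the 1.0 kcal/mol comes from the spread of the gaps' moves and holds nothing of the error of either level.

The gap of this pair moves by 0.0 kcal/mol, which lies within the 1.0 kcal/mol of eight in ten; the propanoyl member has the lower barrier at B3LYP-D3(BJ)/def2-SVP and at ωB97M-V/def2-TZVP alike: the order holds.

How often such an estimate holds was counted on some computed cases of the class; for further cases it may hold less often.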